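Let us begin with the groups around the reacting atoms in `[CH2:9]=[N+:4]=[N-:5].C/[CH:8]=[CH:6]/C1CCCC1>>C[C@H:8]1[CH2:9][N:4]=[N:5][C@@H:6]1C1CCCC1`. On the alkene, C8 carries a methyl group and one hydrogen, and C6 carries a cyclopentyl ring and one hydrogen. These two groups stand trans across the C8-C6 double bond as drawn. On the diazo side there is a bare methylene end: C9 holds two hydrogens and is bonded to N4, which bears the formal plus charge, and N5 at the other end of the chain bears the formal minus charge.

The step drawn here, read from left to right, is a 1,3-dipolar cycloaddition of a diazo compound to an alkene.

Reading across the arrow, two bonds form: C9-C8 and N5-C6. C9-N4 drops to a single bond, and C8-C6 drops to a single bond. In the product a ring of five atoms stands on the board, with the methyl group still on C8 and the cyclopentyl ring still on C6.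

We take our structures from B3LYP-D3(BJ)/def2-SVP: the saddle point and the minima on both sides were optimised there, and every other level is a single point on those geometries. At the saddle point the reacting atoms form a ring of five atoms. So what do we want to ask? How high is the barrier at the level of the geometries? What do the other levels give for this saddle point? And by how much do their barriers differ?

Unless something else is named, an energy here is an electronic energy at B3LYP-D3(BJ)/def2-SVP in the gas phase and a barrier is counted from the separated molecules. Our starting number is a barrier of 15.0 kcal/mol above the separated molecules, in electronic energy at B3LYP-D3(BJ)/def2-SVP in the gas phase. A single point on the optimised structures yields a barrier of 17.9 kcal/mol above the separated molecules, in electronic energy at M06-2X/6-311+G(d,p)//B3LYP-D3(BJ)/def2-SVP in the gas phase. The remaining single point yields a barrier of 18.1 kcal/mol above the separated molecules, in electronic energy at ωB97X-D/def2-SVP//B3LYP-D3(BJ)/def2-SVP in the gas phase.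

Now we look at the product end of the step, taking the levels in the same sequence. For the level of the geometries we write down a -33.7 kcal/mol reaction energy between the separate, relaxed molecules of the two sides, in electronic energy at B3LYP-D3(BJ)/def2-SVP in the gas phase. The next line on the board carries a -38.6 kcal/mol reaction energy between the separate, relaxed molecules of the two sides, in electronic energy at M06-2X/6-311+G(d,p)//B3LYP-D3(BJ)/def2-SVP in the gas phase. The third line carries a -41.3 kcal/mol reaction energy between the separate, relaxed molecules of the two sides, in electronic energy at ωB97X-D/def2-SVP//B3LYP-D3(BJ)/def2-SVP in the gas phase.

Back to the barrier, then, and to the differences from the level of the geometries. With B3LYP-D3(BJ)/def2-SVP as the reference, M06-2X/6-311+G(d,p)//B3LYP-D3(BJ)/def2-SVP gives a barrier, counted from the separated molecules, that is 2.9 kcal/mol higher, in electronic energy in the gas phase. For the last of our levels, with B3LYP-D3(BJ)/def2-SVP as the reference, ωB97X-D/def2-SVP//B3LYP-D3(BJ)/def2-SVP gives a barrier, counted from the separated molecules, that is 3.1 kcal/mol higher, in electronic energy in the gas phase.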